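`[H]/N=[C:9](\[NH:7][C:5](=C)N)[NH:3]C`

Two bonds change as drawn: N3-C5 forms and N7-C5 breaks. In the reactant `[H]/N=[C:9](\[NH:7][C:5](=C)N)[NH:3]C`, the carbon C5, which carries a methylene end and an amino group, is bonded to N7. N7 is bonded in turn to C9, the carbon that bears the imine nitrogen, and C9 is also bonded to N3, the nitrogen with the methyl group. C5 therefore moves from one nitrogen on C9 to the other nitrogen on C9. In the product `[H]/N=[C:9](\[NH-:7])[N@H+:3](C)[C:5](=C)N`, N3 holds four substituents and is drawn with a positive formal charge, while N7 keeps one hydrogen and is drawn with a negative formal charge. At the saddle point the reacting atoms N3, C5, N7 and C9 form a ring of four atoms. The saddle point and the minima on both sides of it were optimised at B3LYP-D3(BJ)/def2-SVP in the gas phase; the other levels enter as single points on those geometries.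

How high is the climb to this four-membered arrangement, and how much does the number move when the level changes? On the convention of the energies, what follows is electronic energy at B3LYP-D3(BJ)/def2-SVP in the gas phase wherever nothing else is named, with each barrier counted from the minimum at the reactant end of the path.

The shifts come ahead of the barriers themselves, one level after another. For the step of the migrating C5, set against B3LYP-D3(BJ)/def2-SVP, M06-2X/def2-TZVP//B3LYP-D3(BJ)/def2-SVP moves the barrier, counted from the minimum at the reactant end of the path, by 0.9 kcal/mol, which counts as about the same, both in electronic energy in the gas phase. For the same step, set against B3LYP-D3(BJ)/def2-SVP, ωB97M-V/def2-TZVP//B3LYP-D3(BJ)/def2-SVP moves the barrier, counted from the minimum at the reactant end of the path, by 0.8 kcal/mol, which counts as about the same, both in electronic energy in the gas phase.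

Next come the barriers, in the same order of levels. According to the calculation, the barrier in electronic energy above the minimum at the reactant end of the path in the gas phase, always with the saddle point and the minima on both sides as optimised at B3LYP-D3(BJ)/def2-SVP, comes to 63.9 kcal/mol at B3LYP-D3(BJ)/def2-SVP, 64.7 kcal/mol at M06-2X/def2-TZVP and 63.1 kcal/mol at ωB97M-V/def2-TZVP.

What separates the charge-separated product from the neutral reactant? At the geometry's own level the calculation gives a reaction energy of 28.3 kcal/mol in electronic energy between the minima at the two ends of the path at B3LYP-D3(BJ)/def2-SVP in the gas phase. The next level gives a reaction energy of 27.9 kcal/mol in electronic energy between the minima at the two ends of the path at M06-2X/def2-TZVP//B3LYP-D3(BJ)/def2-SVP in the gas phase. The remaining level gives a reaction energy of 28.0 kcal/mol in electronic energy between the minima at the two ends of the path at ωB97M-V/def2-TZVP//B3LYP-D3(BJ)/def2-SVP in the gas phase.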